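Let us begin with what the forecaster has in front of it: the drawn reaction, the bonds that change, the level and the medium, and nothing else. It sees no energy, no length and no charge from the calculation. We write the same thing on the board: `C[C:2](C)=[N+:1]=[N-:5].C/[CH:8]=[CH:7]/C1OCCO1>>C[C:2]1(C)[N:1]=[N:5][C@@H:8](C)[C@@H:7]1C1OCCO1`. As drawn, from left to right, this step is a 1,3-dipolar cycloaddition of a diazo compound to an alkene. Partner A is `C[C:2](C)=[N+:1]=[N-:5]`, which bears N1, C2 and N5, and partner B is `C/[CH:8]=[CH:7]/C1OCCO1`, which bears C7 and C8.

Let us read the drawing together. C2 carries two methyl groups and is doubly bonded to N1, and N1 is doubly bonded to the terminal N5. On the alkene, C7 carries the cyclic acetal group and C8 carries a methyl group. C2-C7 and N5-C8 form, while C2-N1 drops to a single bond and C7-C8 drops to a single bond.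

Now we follow the forecaster's thinking. The forecaster reasoned that C2 should attack C7 as the more electron-poor alkene carbon (probably a mistaken premise, as C8 is likely the more electron-poor one), which should push C2-C7 ahead. It reasoned that the methyl groups on C2 and the acetal group on C7 should stretch that same bond again. The forecaster concluded that the two forming bonds would be close in length, with C2-C7 slightly shorter than N5-C8. The forecaster assumed an alkene without conjugation and a relatively stable partner for it, and it reasoned that the groups meeting at the carbon-carbon end should raise the barrier a little. The forecaster expected a strongly exothermic step with the ring only partly developed at the saddle point. It concluded that the transition state would be central.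

We turn to the calculation. The saddle point carries a single imaginary frequency of 404i cm-1. The path has a single stage.

We look at the carbon-carbon contact and find a C2-C7 distance of 2.32 Å at the transition state. The forecast of 2.30 Å for C2-C7 proved 0.02 Å too short, which counts as a hit. At the other end of the alkene the optimised structure has an N5-C8 distance of 2.23 Å. The forecast of 2.38 Å for N5-C8 proved 0.15 Å too long, which counts as a hit. The guess that C2-C7 would be slightly shorter than N5-C8 does not hold, however: N5-C8 is the shorter of the two. For comparison, we note a C2-C7 distance of 1.55 Å at the product end of the path and an N5-C8 distance of 1.49 Å.

How far have the bonds come at the saddle point? Here by bond order is meant the Wiberg bond order in the IAO basis, by charge the IAO charge, at B3LYP-D3(BJ)/def2-SVP. We have C2-C7 with a bond order of 0.31 at the transition state and N5-C8 with a bond order of 0.30. Beside them on the board go C2-N1 with a bond order of 1.27 and C7-C8 with a bond order of 1.55. The two forming bonds have made 32% of their change in bond order on average. As for where the saddle point sits along the path, the blind forecast that the transition state would be central does not hold: the transition state is early. Across the pair, partner A has given up 0.10 e of charge at the transition state, and partner B has taken up 0.10 e of charge at the transition state.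

Now the energies. The setting, unless another is named: electronic energy with zero-point energy, ωB97X-D/def2-TZVP//B3LYP-D3(BJ)/def2-SVP, the gas phase, with a barrier measured from the complex of the two partners. The frontier orbitals offer a gap of 5.6 eV from the HOMO of partner A to the LUMO of partner B at B3LYP-D3(BJ)/def2-SVP, next to a gap of 5.8 eV from the HOMO of partner B to the LUMO of partner A at B3LYP-D3(BJ)/def2-SVP. What about the cost of reshaping each partner? The electronic distortion energy of partner A at B3LYP-D3(BJ)/def2-SVP in the gas phase, 17.7 kcal/mol, is larger than that of partner B, 10.2 kcal/mol. The 17.7 kcal/mol of electronic energy to distort partner A, the 10.2 kcal/mol of electronic energy to distort partner B and the electronic interaction energy of -19.6 kcal/mol between them add up to the barrier of 8.3 kcal/mol in electronic energy above the separated molecules at B3LYP-D3(BJ)/def2-SVP in the gas phase. The whole step comes to a reaction energy of -32.3 kcal/mol at ωB97X-D/def2-TZVP//B3LYP-D3(BJ)/def2-SVP in the gas phase, in electronic energy with zero-point energy, between the minima at the two ends of the path. For the climb from the complex, the calculation gives a barrier of 21.0 kcal/mol at ωB97X-D/def2-TZVP//B3LYP-D3(BJ)/def2-SVP in the gas phase, in electronic energy with zero-point energy, above the complex of the two partners. The blind forecast of 22.0 kcal/mol for the barrier in electronic energy with zero-point energy above the complex of the two partners at ωB97X-D/def2-TZVP//B3LYP-D3(BJ)/def2-SVP in the gas phase proved 1.0 kcal/mol too high, which counts as a hit.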